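I start with what is drawn. The diazo partner is `COC(=O)[C:5](C#N)=[N+:3]=[N-:2]`. C5 carries a cyano group and a methyl ester group, and it is joined to N3, which is joined to the terminal N2. The alkyne partner is `CCO[C:7]#[CH:9]`. C7 bears the ethoxy group. C9 bears only a hydrogen. The product is `CCO[C:7]1=[CH:9][C@@:5](C#N)(C(=O)OC)[N:3]=[N:2]1`, a ring of five atoms as drawn. C5-C9 forms. N2-C7 forms. In the product C5 holds four substituents and has become a stereocentre.

Now what one would expect from the structures alone. The forecaster reasoned that the two groups on C5 make that carbon electrophilic, which is probably a mistake, since the electrophilic end of such a diazo compound is usually the terminal N2. It reasoned that the ethoxy group pushes electron density onto C9. From that view of C5 the forecaster judged the pairing well matched, so the climb should stay below that of an unactivated cycloaddition. It thought that bringing two molecules together and bending a linear alkyne should still cost something. For the reaction energy the forecaster argued that two pi bonds become two sigma bonds, so the step should release a great deal of energy.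

I need a convention now: energies are given in electronic energy at ωB97M-V/def2-TZVP//B3LYP-D3(BJ)/def2-SVP in the gas phase, unless something else is named, and a barrier is counted from the separated molecules.

For the saddle point, a ring of five reacting atoms with the ester carbonyl group s-trans to the reacting C5-N3 double bond, the calculation finds a 23.1 kcal/mol barrier in electronic energy above the separated molecules at ωB97M-V/def2-TZVP//B3LYP-D3(BJ)/def2-SVP in the gas phase. The blind forecast of 10.0 kcal/mol for the barrier in electronic energy above the separated molecules at ωB97M-V/def2-TZVP//B3LYP-D3(BJ)/def2-SVP in the gas phase came out 13.1 kcal/mol too low. On the other side of the step I get a reaction energy in electronic energy between the separate, relaxed molecules of the two sides at ωB97M-V/def2-TZVP//B3LYP-D3(BJ)/def2-SVP in the gas phase that comes to -53.1 kcal/mol. As for that energy, the blind forecast of -52.0 kcal/mol for the reaction energy in electronic energy between the separate, relaxed molecules of the two sides at ωB97M-V/def2-TZVP//B3LYP-D3(BJ)/def2-SVP in the gas phase came out 1.1 kcal/mol too high, which counts as a hit.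

Next question: from where do I count? With the other starting point I have a 27.0 kcal/mol barrier in electronic energy above the complex of the two partners at ωB97M-V/def2-TZVP//B3LYP-D3(BJ)/def2-SVP in the gas phase.

Last question: what do other levels give on the same geometries? Side by side, the barrier in electronic energy above the separated molecules in the gas phase, always with the saddle point and the minima on both sides as optimised at B3LYP-D3(BJ)/def2-SVP, comes to 16.9 kcal/mol at B3LYP-D3(BJ)/def2-SVP, 22.6 kcal/mol at B3LYP/6-31G(d), 17.1 kcal/mol at PBE0-D3(BJ)/def2-SVP, 21.9 kcal/mol at ωB97X-D/def2-SVP and 23.1 kcal/mol at ωB97M-V/def2-TZVP. I take the shifts one at a time. In electronic energy in the gas phase, the change from B3LYP-D3(BJ)/def2-SVP to B3LYP/6-31G(d)//B3LYP-D3(BJ)/def2-SVP raises the barrier, counted from the separated molecules, by 5.7 kcal/mol. In electronic energy in the gas phase, the change from B3LYP-D3(BJ)/def2-SVP to PBE0-D3(BJ)/def2-SVP//B3LYP-D3(BJ)/def2-SVP moves the barrier, counted from the separated molecules, by 0.1 kcal/mol, which counts as about the same. In electronic energy in the gas phase, the change from B3LYP-D3(BJ)/def2-SVP to ωB97X-D/def2-SVP//B3LYP-D3(BJ)/def2-SVP raises the barrier, counted from the separated molecules, by 5.0 kcal/mol.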